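Which bonds have to be made and broken in `CS(=O)(=O)[C:5]([CH:6]=[CH2:7])=[CH2:4].CC(=O)OC[CH:2]=[O:8]>>CC(=O)OC[C@@H:2]1[CH2:4][C:5](S(C)(=O)=O)=[CH:6][CH2:7][O:8]1`? Read the two sides against each other, and you find that two bonds form, C4-C2 and C7-O8. C2-O8 drops to a single bond. C4-C5 drops to a single bond, C6-C7 drops to a single bond, and C5-C6 rises to a double bond. The methylsulfonyl group stays on C5 and the acetoxymethyl group stays on C2. As drawn, from left to right, this step is a hetero-Diels-Alder reaction of a diene with a heterodienophile.

Where does the geometry come from? The saddle point and the minima on both sides were optimised at B3LYP-D3(BJ)/def2-SVP in gas phase. At that saddle point the reacting atoms form a ring of six atoms, and its shape is exo. Every other level you meet today is a single point on those structures. That leaves two questions open for you. How high is the barrier, and how far does its value differ from level to level?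

Energies are given in electronic energy at B3LYP-D3(BJ)/def2-SVP in the gas phase and a barrier is counted from the separated molecules, unless something else is named. At the geometry's own level, the calculation gives a 17.1 kcal/mol barrier at B3LYP-D3(BJ)/def2-SVP in the gas phase, in electronic energy, above the separated molecules. For the step as a whole it finds a -35.1 kcal/mol reaction energy at B3LYP-D3(BJ)/def2-SVP in the gas phase, in electronic energy, between the separate, relaxed molecules of the two sides.

What happens if you swap the basis set alone? That step brings you to a 16.2 kcal/mol barrier at B3LYP-D3(BJ)/6-31G(d)//B3LYP-D3(BJ)/def2-SVP in the gas phase, in electronic energy, above the separated molecules. The whole step now comes out with a -33.5 kcal/mol reaction energy at B3LYP-D3(BJ)/6-31G(d)//B3LYP-D3(BJ)/def2-SVP in the gas phase, in electronic energy, between the separate, relaxed molecules of the two sides. Set against B3LYP-D3(BJ)/def2-SVP, B3LYP-D3(BJ)/6-31G(d)//B3LYP-D3(BJ)/def2-SVP moves the barrier, counted from the separated molecules, by 0.9 kcal/mol: the two values count as about the same; both barriers are in electronic energy in the gas phase.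

Now take a different functional, with a different basis set as well. Here the calculation arrives at a 19.4 kcal/mol barrier at PBE0-D3(BJ)/def2-TZVP//B3LYP-D3(BJ)/def2-SVP in the gas phase, in electronic energy, above the separated molecules. Beside it, you can write a -35.5 kcal/mol reaction energy at PBE0-D3(BJ)/def2-TZVP//B3LYP-D3(BJ)/def2-SVP in the gas phase, in electronic energy, between the separate, relaxed molecules of the two sides. Set against B3LYP-D3(BJ)/def2-SVP, PBE0-D3(BJ)/def2-TZVP//B3LYP-D3(BJ)/def2-SVP raises the barrier, counted from the separated molecules, by 2.3 kcal/mol; both barriers are in electronic energy in the gas phase.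

And the last level on your list? It yields a 24.7 kcal/mol barrier at ωB97M-V/def2-TZVP//B3LYP-D3(BJ)/def2-SVP in the gas phase, in electronic energy, above the separated molecules. For the two sides of the step, you get a -32.4 kcal/mol reaction energy at ωB97M-V/def2-TZVP//B3LYP-D3(BJ)/def2-SVP in the gas phase, in electronic energy, between the separate, relaxed molecules of the two sides. Set against B3LYP-D3(BJ)/def2-SVP, ωB97M-V/def2-TZVP//B3LYP-D3(BJ)/def2-SVP raises the barrier, counted from the separated molecules, by 7.6 kcal/mol; both barriers are in electronic energy in the gas phase.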